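`c1ccc([C@@H:9]2[C:1](C3CC3)=[CH:6][CH2:7][N:3]=[N:4]2)cc1`

Note to self: read the drawing before anything else. C9 carries a phenyl group and one hydrogen, and it is bonded to N4 and to C1. C1 carries a cyclopropyl group and is double-bonded to C6. C7 is a plain methylene, bonded to C6 and N3. N3 and N4 are joined by a double bond. The reactant is a six-membered ring.

The reaction as drawn: `c1ccc([C@@H:9]2[C:1](C3CC3)=[CH:6][CH2:7][N:3]=[N:4]2)cc1>>c1ccc(/[CH:9]=[C:1](/C2CC2)[CH:6]=[CH2:7])cc1.[N:4]#[N:3]`. The step drawn here, read from left to right, is a retro-Diels-Alder loss of dinitrogen from a 3,6-dihydropyridazine to a diene.

Bookkeeping from the drawing: C9-N4 and C7-N3 break, and N3 and N4 leave as dinitrogen. C9-C1 rises to a double bond, C6-C7 rises to a double bond, and C1-C6 drops to a single bond.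

How high should the climb be, going on the drawing alone? The forecaster reasoned that stretching C9-N4 would put developing radical or ionic character on a benzylic, allylic position. It thought that position well stabilized, and it judged that the phenyl group should lower the barrier. The forecaster assumed one concerted event, and it reasoned that the ring would already hold the geometry for it. The forecaster argued that a weak azo linkage and two carbon-nitrogen single bonds would give way to the triple bond of dinitrogen. It expected an extended diene conjugated with the phenyl ring to add to that driving force. The forecaster reasoned that phenyl conjugation would push barrier and reaction energy both in the favourable direction.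

Now the climb. Unless something else is named, an energy here is an electronic energy at ωB97M-V/def2-TZVP on geometries from B3LYP-D3(BJ)/def2-SVP in the gas phase, and a barrier is counted from the reactant at its lowest located minimum. The calculation gives a 15.2 kcal/mol barrier in electronic energy above the reactant at its lowest located minimum at ωB97M-V/def2-TZVP//B3LYP-D3(BJ)/def2-SVP in the gas phase. Concerning the height of the saddle point, the blind forecast of 25.0 kcal/mol for the barrier in electronic energy above the reactant at its lowest located minimum at ωB97M-V/def2-TZVP//B3LYP-D3(BJ)/def2-SVP in the gas phase was 9.8 kcal/mol too high.

The kinds of energy come next, one rung at a time. The first rung holds a 13.2 kcal/mol barrier in electronic energy with zero-point energy above the reactant at its lowest located minimum at ωB97M-V/def2-TZVP//B3LYP-D3(BJ)/def2-SVP in the gas phase. The enthalpy of activation is the difference in enthalpy between saddle point and reactant, with vibrational and thermal energy counted at both ends. The second rung holds a 13.4 kcal/mol barrier in enthalpy above the reactant at its lowest located minimum at ωB97M-V/def2-TZVP//B3LYP-D3(BJ)/def2-SVP in the gas phase. Going from electronic energy to enthalpy at B3LYP-D3(BJ)/def2-SVP in the gas phase lowers the barrier, counted from the reactant at its lowest located minimum, by 1.8 kcal/mol. The third rung holds a 13.2 kcal/mol barrier in free energy (harmonic, 1 atm) above the reactant at its lowest located minimum at ωB97M-V/def2-TZVP//B3LYP-D3(BJ)/def2-SVP in the gas phase. Going from electronic energy to free energy (harmonic, 1 atm) at B3LYP-D3(BJ)/def2-SVP in the gas phase lowers the barrier, counted from the reactant at its lowest located minimum, by 2.0 kcal/mol. For the low modes there is a 13.1 kcal/mol barrier in free energy (low modes after Grimme, 1 atm) above the reactant at its lowest located minimum at ωB97M-V/def2-TZVP//B3LYP-D3(BJ)/def2-SVP in the gas phase. For the standard state there is a 13.2 kcal/mol barrier in free energy (harmonic, 1 M) above the reactant at its lowest located minimum at ωB97M-V/def2-TZVP//B3LYP-D3(BJ)/def2-SVP in the gas phase. Beside it stands a 13.1 kcal/mol barrier in free energy (low modes after Grimme, 1 M) above the reactant at its lowest located minimum at ωB97M-V/def2-TZVP//B3LYP-D3(BJ)/def2-SVP in the gas phase.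

The starting point of the count is a question of its own. A second starting point brings a 15.2 kcal/mol barrier in electronic energy above the minimum at the reactant end of the path at ωB97M-V/def2-TZVP//B3LYP-D3(BJ)/def2-SVP in the gas phase.

Now where the step leads. The step closes with a reaction energy in electronic energy between the minima at the two ends of the path at ωB97M-V/def2-TZVP//B3LYP-D3(BJ)/def2-SVP in the gas phase that comes to -34.8 kcal/mol. The same ends also carry a reaction energy in electronic energy between the minima at the two ends of the path at B3LYP-D3(BJ)/def2-SVP in the gas phase that comes to -30.6 kcal/mol. Last comes a reaction energy in electronic energy between the separate, relaxed molecules of the two sides at ωB97M-V/def2-TZVP//B3LYP-D3(BJ)/def2-SVP in the gas phase that comes to -35.7 kcal/mol. The blind forecast of -48.0 kcal/mol for the reaction energy in electronic energy between the separate, relaxed molecules of the two sides at ωB97M-V/def2-TZVP//B3LYP-D3(BJ)/def2-SVP in the gas phase was 12.3 kcal/mol too low.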